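`COC(=O)c1ccc([CH2:4][C:7]Cl)cc1`

The question: which bonds change in this step, between which named atoms, and what stands at the reacting atoms? As drawn, an aryl group sits on C4 and a chlorine atom on C7: `COC(=O)c1ccc([CH2:4][C:7]Cl)cc1>>COC(=O)c1ccc(/[CH:4]=[CH:7]/Cl)cc1`. As drawn, from left to right, this step is a 1,2-shift of hydrogen in a singlet carbene.

The reactant is built on a six-membered benzene ring with two substituents para to each other. One is the methyl ester group, whose carbonyl carbon is bonded directly to the ring and bears a doubly bonded oxygen and a methoxy oxygen. The other is a two-carbon side chain, and both reacting atoms belong to it. C4 is the methylene carbon of that chain: it is bonded to a ring carbon, to C7, to H4 and to one other hydrogen. C7 is the carbene carbon at the end of the chain: it is bonded to C4 and to the chlorine atom, and it bears no hydrogen. No formal charge is drawn on either atom.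

H4 is bonded to C4 on the left of the arrow and to C7 on the right. The H4-C4 bond breaks and the H4-C7 bond forms. C4-C7, a single bond in the reactant, rises to a double bond. The chlorine atom stays on C7, the aryl group stays on C4, and the ester group and the ring are drawn alike on both sides.

The product is an alkene with a new C4-C7 double bond, drawn trans: C4 now bears the aryl group and one hydrogen, and C7 bears the chlorine atom and the former H4.

B3LYP-D3(BJ)/def2-SVP, gas phase, for energies, geometries and harmonic frequencies alike; in this class one molecule passes through the saddle point, and both barriers count from the reactant at its lowest located minimum. Added here is the change in zero-point energy, the energy that a molecule's vibrations keep even at absolute zero. A correction of -1.9 kcal/mol leads from 9.0 kcal/mol in electronic energy to 7.1 kcal/mol with zero-point energy. Four in five of 117 counted reactions of the class show a correction from -2.6 kcal/mol to -1.6 kcal/mol, median -2.0 kcal/mol. Taking 2.0 kcal/mol off the electronic barrier of each of these reactions gave the one with zero-point energy to within 0.6 kcal/mol in at least four cases in five: the margin to keep. What the median correction gives here, 7.0 kcal/mol, misses the computed 7.1 kcal/mol by 0.1 kcal/mol: inside the margin.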